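`C1CC1[C@@H:7]([C:8](=[O:9])[O-:1])[N+:3](=[O:6])[O-:2]`

The carbon C7 carries one hydrogen, a cyclopropyl ring, the nitro group through N3 and the carboxylate group through C8. The anion has its negative charge drawn on O1, while N3 bears a positive charge and O2 a negative one. Drawn with atom labels, the step is `C1CC1[C@@H:7]([C:8](=[O:9])[O-:1])[N+:3](=[O:6])[O-:2]>>[O:9]=[C:8]=[O:1].C1CC1/[CH:7]=[N+:3](/[O-:6])[O-:2]`. As drawn, from left to right, this step is a loss of carbon dioxide from a nitroacetate anion. In the drawing, C8-C7 breaks, and C8 leaves with O1 and O9 as carbon dioxide. O1-C8 rises to a double bond, C7-N3 rises to a double bond, and N3-O6 drops to a single bond.

The forecaster reasoned that the electron pair of C8-C7 would stay on C7 and shift toward the nitro group. The forecaster judged that the nitro group would make this cleavage feasible. It argued that the charge of the product would be shared by two oxygens. The cyclopropyl ring was thought to lend some electron density to C7. Against this, a full sigma bond would have to break, and the carboxylate would have to rotate at some conformational cost. The forecaster expected the surrounding medium to stabilize the more localized charge of the reactant, and it reasoned that this would raise the barrier somewhat. The forecaster expected the step to release electronic energy. It reasoned that a strong sigma bond would be traded for the new pi bond of carbon dioxide and a delocalized product.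

For the energies that come next, here the level is ωB97M-V/def2-TZVP//B3LYP-D3(BJ)/ma-def2-SVP (with p functions on hydrogen) in a conductor-like polarizable continuum model of water, energies are told in electronic energy and a barrier is measured from the reactant at its lowest located minimum, save where something else is named; the geometries were optimised in that medium too. The cleavage of C8-C7 passes over a barrier of 20.0 kcal/mol at ωB97M-V/def2-TZVP//B3LYP-D3(BJ)/ma-def2-SVP (with p functions on hydrogen) in a conductor-like polarizable continuum model of water, in electronic energy, above the reactant at its lowest located minimum. On this height, the blind forecast of 22.0 kcal/mol for the barrier in electronic energy above the reactant at its lowest located minimum at ωB97M-V/def2-TZVP//B3LYP-D3(BJ)/ma-def2-SVP (with p functions on hydrogen) in a conductor-like polarizable continuum model of water turned out 2.0 kcal/mol too high, which counts as a hit.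

The bare electronic energy is only the first kind of energy for this saddle point. The next entry is a barrier of 17.9 kcal/mol at ωB97M-V/def2-TZVP//B3LYP-D3(BJ)/ma-def2-SVP (with p functions on hydrogen) in a conductor-like polarizable continuum model of water, in electronic energy with zero-point energy, above the reactant at its lowest located minimum. The enthalpy of activation is the heat that must go into a mole of reactant to bring it to the saddle point at constant pressure. For this step the calculation has a barrier of 18.2 kcal/mol at ωB97M-V/def2-TZVP//B3LYP-D3(BJ)/ma-def2-SVP (with p functions on hydrogen) in a conductor-like polarizable continuum model of water, in enthalpy, above the reactant at its lowest located minimum. Free energy comes next, with a barrier of 16.9 kcal/mol at ωB97M-V/def2-TZVP//B3LYP-D3(BJ)/ma-def2-SVP (with p functions on hydrogen) in a conductor-like polarizable continuum model of water, in free energy (harmonic, 1 atm), above the reactant at its lowest located minimum. Going from electronic energy to free energy (harmonic, 1 atm) at B3LYP-D3(BJ)/ma-def2-SVP (with p functions on hydrogen) in a conductor-like polarizable continuum model of water lowers the barrier, counted from the reactant at its lowest located minimum, by 3.1 kcal/mol. The treatment of the low modes gives a barrier of 17.3 kcal/mol at ωB97M-V/def2-TZVP//B3LYP-D3(BJ)/ma-def2-SVP (with p functions on hydrogen) in a conductor-like polarizable continuum model of water, in free energy (low modes after Grimme, 1 atm), above the reactant at its lowest located minimum. For the other standard state, the two entries are a barrier of 16.9 kcal/mol at ωB97M-V/def2-TZVP//B3LYP-D3(BJ)/ma-def2-SVP (with p functions on hydrogen) in a conductor-like polarizable continuum model of water, in free energy (harmonic, 1 M), above the reactant at its lowest located minimum and a barrier of 17.3 kcal/mol at ωB97M-V/def2-TZVP//B3LYP-D3(BJ)/ma-def2-SVP (with p functions on hydrogen) in a conductor-like polarizable continuum model of water, in free energy (low modes after Grimme, 1 M), above the reactant at its lowest located minimum.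

The count can also begin somewhere else, at the minimum that stands at the reactant end of the path. From that point the step shows a barrier of 20.0 kcal/mol at ωB97M-V/def2-TZVP//B3LYP-D3(BJ)/ma-def2-SVP (with p functions on hydrogen) in a conductor-like polarizable continuum model of water, in electronic energy, above the minimum at the reactant end of the path.

Beyond the saddle point, the step leads to carbon dioxide and the product that keeps the cyclopropyl ring. The path ends at a 13.3 kcal/mol reaction energy at ωB97M-V/def2-TZVP//B3LYP-D3(BJ)/ma-def2-SVP (with p functions on hydrogen) in a conductor-like polarizable continuum model of water, in electronic energy, between the minima at the two ends of the path. The same path shows an 11.5 kcal/mol reaction energy at B3LYP-D3(BJ)/ma-def2-SVP (with p functions on hydrogen) in a conductor-like polarizable continuum model of water, in electronic energy, between the minima at the two ends of the path. The full step shows a 16.0 kcal/mol reaction energy at ωB97M-V/def2-TZVP//B3LYP-D3(BJ)/ma-def2-SVP (with p functions on hydrogen) in a conductor-like polarizable continuum model of water, in electronic energy, between the separate, relaxed molecules of the two sides. The blind forecast of -8.0 kcal/mol for the reaction energy in electronic energy between the separate, relaxed molecules of the two sides at ωB97M-V/def2-TZVP//B3LYP-D3(BJ)/ma-def2-SVP (with p functions on hydrogen) in a conductor-like polarizable continuum model of water turned out 24.0 kcal/mol too low.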